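`COc1ccccc1[C:4]1=[CH:3][C@@H:6](C)[N:1]=[N:8][CH2:7]1`

Let us start with the ring on the board, a six-membered ring holding N1 and N8 side by side, joined by a double bond. C6 is bonded to N1 and carries a methyl group and one hydrogen. C7, bonded to N8, is a plain methylene. C4 carries a benzene ring with a methoxy group ortho to the point of attachment, and C4 is double-bonded to C3, which bears one hydrogen.

As drawn, the step reads `COc1ccccc1[C:4]1=[CH:3][C@@H:6](C)[N:1]=[N:8][CH2:7]1>>COc1ccccc1[C:4](/[CH:3]=[CH:6]/C)=[CH2:7].[N:1]#[N:8]`.

As drawn, from left to right, this step is a retro-Diels-Alder loss of dinitrogen from a 3,6-dihydropyridazine to a diene.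

Two bonds break, C6-N1 and C7-N8. In the drawing, C3-C4 drops to a single bond, while C6-C3 and C4-C7 each rise to a double bond. The two nitrogens leave as a separate molecule with a triple bond.

How high is the barrier to this step, and how far does that number shift from one level to another? What happens to the reaction energy across those same levels?

The saddle point and the minima on both sides are optimised at B3LYP-D3(BJ)/def2-SVP, and each other level is a single point on those structures. One convention comes before any number: energies are given in electronic energy at B3LYP-D3(BJ)/def2-SVP in the gas phase, unless something else is named, and a barrier is counted from the reactant at its lowest located minimum.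

We begin with a change of basis set alone. In electronic energy in the gas phase, the change from B3LYP-D3(BJ)/def2-SVP to B3LYP-D3(BJ)/def2-TZVP//B3LYP-D3(BJ)/def2-SVP lowers the barrier, counted from the reactant at its lowest located minimum, by 1.7 kcal/mol.

Now we turn to a new functional, taking its two basis sets in turn. In electronic energy in the gas phase, the change from B3LYP-D3(BJ)/def2-SVP to M06-2X/6-311+G(d,p)//B3LYP-D3(BJ)/def2-SVP raises the barrier, counted from the reactant at its lowest located minimum, by 2.4 kcal/mol. With the other basis set, in electronic energy in the gas phase, the change from B3LYP-D3(BJ)/def2-SVP to M06-2X/6-31G(d)//B3LYP-D3(BJ)/def2-SVP raises the barrier, counted from the reactant at its lowest located minimum, by 3.0 kcal/mol.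

Two functionals remain, each with a basis set of its own. For the first of them, in electronic energy in the gas phase, the change from B3LYP-D3(BJ)/def2-SVP to PBE0-D3(BJ)/def2-SVP//B3LYP-D3(BJ)/def2-SVP raises the barrier, counted from the reactant at its lowest located minimum, by 3.7 kcal/mol. For the second, in electronic energy in the gas phase, the change from B3LYP-D3(BJ)/def2-SVP to ωB97X-D/def2-TZVP//B3LYP-D3(BJ)/def2-SVP raises the barrier, counted from the reactant at its lowest located minimum, by 3.9 kcal/mol.

Now the barriers themselves, in the same order of levels. Keeping the structures of the saddle point and of the minima on both sides as B3LYP-D3(BJ)/def2-SVP gave them, the barrier in electronic energy above the reactant at its lowest located minimum in the gas phase is 10.9 kcal/mol at B3LYP-D3(BJ)/def2-SVP, 9.2 kcal/mol at B3LYP-D3(BJ)/def2-TZVP, 13.3 kcal/mol at M06-2X/6-311+G(d,p), 13.9 kcal/mol at M06-2X/6-31G(d), 14.5 kcal/mol at PBE0-D3(BJ)/def2-SVP and 14.8 kcal/mol at ωB97X-D/def2-TZVP.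

We go through the reaction energies in that order too. The calculation starts us with a -29.2 kcal/mol reaction energy in electronic energy between the separate, relaxed molecules of the two sides at B3LYP-D3(BJ)/def2-SVP in the gas phase. Next on the board we write a -35.7 kcal/mol reaction energy in electronic energy between the separate, relaxed molecules of the two sides at B3LYP-D3(BJ)/def2-TZVP//B3LYP-D3(BJ)/def2-SVP in the gas phase. The two basis sets of the new functional give a -33.4 kcal/mol reaction energy in electronic energy between the separate, relaxed molecules of the two sides at M06-2X/6-311+G(d,p)//B3LYP-D3(BJ)/def2-SVP in the gas phase and a -28.7 kcal/mol reaction energy in electronic energy between the separate, relaxed molecules of the two sides at M06-2X/6-31G(d)//B3LYP-D3(BJ)/def2-SVP in the gas phase. Then comes a -21.5 kcal/mol reaction energy in electronic energy between the separate, relaxed molecules of the two sides at PBE0-D3(BJ)/def2-SVP//B3LYP-D3(BJ)/def2-SVP in the gas phase. We close the column with a -33.2 kcal/mol reaction energy in electronic energy between the separate, relaxed molecules of the two sides at ωB97X-D/def2-TZVP//B3LYP-D3(BJ)/def2-SVP in the gas phase.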